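In `CO[C:9]([C+:3](Cl)[CH:4]=[CH2:6])=[CH2:2]>>CO[C:9]1=[C:3](Cl)[CH+:4][CH2:6][CH2:2]1` one bond has to be made, C6-C2, and none has to be broken. Two bonds drawn double in the reactant change as well: C6-C4 drops to a single bond, and C9-C2 drops to a single bond. The reactant is an open chain of five carbons, running C2, C9, C3, C4, C6, with a methylene end at C2 and another at C6. C6 and C2 are not bonded to each other in the reactant; they are joined through the three atoms C4, C3 and C9. C9 bears the methoxy group, C3 bears the chlorine and the formal positive charge, and C4 carries one hydrogen. The oxygen of the methoxy group and the chlorine lie outside the chain. On the product side the formal positive charge is drawn on C4, while the methoxy group remains on C9 and the chlorine on C3. The product as drawn contains a five-membered ring. Its ring double bond has the methoxy group at one end and the chlorine at the other. Going round the ring, the atoms are C9, C3, C4, C6 and C2, so the two methylene ends are now neighbours. As drawn, from left to right, this step is a 4 pi electrocyclic ring closure of a pentadienyl cation.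

For all that comes next, energies are given in electronic energy at B3LYP-D3(BJ)/def2-SVP in the gas phase, unless something else is named, and a barrier is counted from the minimum at the reactant end of the path. Throughout, by bond order is meant the Wiberg bond order in the IAO basis. The path runs in one stage. The atoms to watch along the path are C6 and C2, the two ends of the new bond. 24% into the stretch of the path in which the bonds change, the electronic energy at B3LYP-D3(BJ)/def2-SVP in the gas phase stands at 4.7 kcal/mol above the minimum at the reactant end of the path; C6-C2 is 2.54 Å long (bond order 0.24). Where does the transition state lie? The transition state lies at 35% of the stretch of the path in which the bonds change. How high does it stand? The calculation gives a barrier in electronic energy above the minimum at the reactant end of the path at B3LYP-D3(BJ)/def2-SVP in the gas phase that comes to 5.3 kcal/mol. Beside it stands a barrier in electronic energy above the minimum at the reactant end of the path at ωB97M-V/def2-TZVP//B3LYP-D3(BJ)/def2-SVP in the gas phase that comes to 4.8 kcal/mol. How far has the bond change come at that point? Judged by how far the bond change has come at the transition state, 26% (under 40% early, over 60% late), the transition state is early; the per cent of the stretch says where it lies on the way, which is another measure.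

The next place to read the C6-C2 distance lies on the product side of the transition state. 50% into the stretch of the path in which the bonds change, the electronic energy at B3LYP-D3(BJ)/def2-SVP in the gas phase stands at 3.1 kcal/mol above the minimum at the reactant end of the path; C6-C2 is 2.24 Å long (bond order 0.50). At 50% of that stretch the path is not yet at its end: the energy there lies 40.6 kcal/mol above the minimum at the product end of the path. The step comes with a -37.5 kcal/mol reaction energy in electronic energy between the minima at the two ends of the path at B3LYP-D3(BJ)/def2-SVP in the gas phase. Where on the path is C6-C2 half changed? C6-C2 is half changed at 53% of the stretch of the path in which the bonds change.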